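The bonds to be made and broken are read from the reaction as drawn: `F[C:1]([CH:7]=[CH2:8])=[CH2:3].C[N:10](C)/[CH:5]=[CH:4]/C=O>>C[N:10](C)[C@H:5]1[CH2:8][CH:7]=[C:1](F)[CH2:3][C@@H:4]1C=O`. As drawn, from left to right, this step is a Diels-Alder reaction. Two bonds form, C8-C5 and C3-C4, and as drawn none breaks. The diene `F[C:1]([CH:7]=[CH2:8])=[CH2:3]` is a chain of four carbons, C3, C1, C7 and C8, with the double bonds C1-C3 and C8-C7 joined by the single bond C7-C1. Fluorine stands on C1, an inner atom of the chain; C7, the other inner atom, bears one hydrogen, and the two ends, C3 and C8, are methylene groups. The dienophile `C[N:10](C)/[CH:5]=[CH:4]/C=O` has the double bond C5-C4. C5 bears one hydrogen and the dimethylamino group through N10; C4 bears one hydrogen and an aldehyde group, and these two groups stand trans across C5-C4 as drawn. C8 forms its new bond to C5, the amino-bearing carbon, and C3 forms its new bond to C4, the aldehyde-bearing carbon. C1-C3, C8-C7 and C5-C4 each drop to a single bond, and C7-C1 rises to a double bond. At the saddle point six of the labelled atoms, C1, C3, C4, C5, C8 and C7, form a ring, and N10 lies outside it; the transition state is exo and the diene is s-cis. The product `C[N:10](C)[C@H:5]1[CH2:8][CH:7]=[C:1](F)[CH2:3][C@@H:4]1C=O` holds a new six-membered carbon ring with its one double bond at C7-C1, and that double bond carries the fluorine. Neighbours in that ring, C5 now bears the dimethylamino group and C4 the aldehyde group, each beside one hydrogen, and both are drawn as defined stereocentres. Geometries from B3LYP-D3(BJ)/def2-SVP; on them electronic energies in the gas phase, barriers from the separated molecules. Between B3LYP/def2-SVP and B3LYP-D3(BJ)/def2-SVP this step's barrier moves by -12.3 kcal/mol: from 32.8 kcal/mol to 20.5 kcal/mol. Of its class 3,831 steps are computed alike: for them that move has a median of -10.5 kcal/mol, and eight of ten lie between -12.3 kcal/mol and -9.0 kcal/mol: this step lies at the lower edge of that span. The barrier at B3LYP/def2-SVP with the class's median added came within 1.8 kcal/mol of the barrier at B3LYP-D3(BJ)/def2-SVP in eight of ten or more of these steps: allow for as much on a next step of the class. For this step the sum is 22.3 kcal/mol and the barrier at B3LYP-D3(BJ)/def2-SVP 20.5 kcal/mol: 1.8 kcal/mol apart, within the allowance.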